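A: On seeing the structures, the forecaster thought of a ring contraction. The forecaster pictured a five-membered ring giving way to a three-membered one.

B: Let me read the drawing myself. The reactant is `[H]/N=[C:5]1/[N:3]=[C:9](C)O[C:7]1=C`, the product `C=[C:7]1O[C:9]1(C)[N:3]=[C:5]=N`. In the reactant C5, N3, C9, the ring oxygen and C7 make up the ring. C9 bears a methyl group, C7 an exocyclic methylene group, C5 an exocyclic imine.

A: And two bonds are redrawn between the two structures. C9-C7 forms. C7-C5 breaks. In the product C7, C9 and the oxygen share the small ring, and N3 hangs from C9 as part of an open chain with C5.

B: What did the forecaster make of the energetics?

A: The forecaster reasoned that the reactant would give up conjugation around its ring. It reasoned that the small ring with its exocyclic double bond would be costly to build, and that the cumulated chain would repay only part of that. The forecaster concluded that the product should lie above the reactant.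

B: And the position of the transition state?

A: The forecaster inferred that an uphill step should have a late, product-like transition state. It expected C7-C5 to be largely broken there and C9-C7 to be fairly short. The forecaster held that the methyl group and the methylene group might spread some charge, but that neither would ease the cost of the small ring. The barrier was expected to be large.

B: Then to the saddle point. What does the geometry look like?

A: The reacting atoms form a ring of four atoms, and the calculation gives lengths of 1.77 Å for C9-C7 and 2.03 Å for C7-C5 at the transition state.

B: Bond orders would say how far each bond has come. What kind are they?

A: For clarity, the bond orders are of Wiberg's kind, in the IAO basis and the charges are IAO charges, at B3LYP-D3(BJ)/def2-SVP on the data set's geometries. The calculation gives a bond order of 0.49 for C9-C7 at the transition state and a bond order of 0.36 for C7-C5. On how far each has come: C9-C7 has made 50% of its change in bond order, and C7-C5 has made 64% of its change in bond order.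

B: And the average of the two?

A: The calculation finds that on average the two forming and breaking bonds stand at 57% of their change in bond order, with a synchronicity of 0.88 at the transition state.

B: What of the two bonds to N3?

A: There the calculation gives a bond order of 1.47 for C5-N3 at the transition state and a bond order of 1.23 for C9-N3.

B: Now the energies. Under which convention?

A: A word on that: what follows is electronic energy at B3LYP-D3/TZVP in the gas phase wherever nothing else is named, with each barrier counted from the reactant as the data set optimised it on its own. The energies are the RGD1 data set's own, at B3LYP-D3/TZVP; the set assigned the saddle point to this reaction with a trained classifier and reports no path followed from it at a DFT level; bond orders and charges are ours, at B3LYP-D3(BJ)/def2-SVP on the data set's geometries.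

B: How high is the climb?

A: The calculation gives a barrier of 93.6 kcal/mol in electronic energy at B3LYP-D3/TZVP in the gas phase (above the reactant as the data set optimised it on its own).

B: And the product side?

A: The calculation gives a reaction energy of 41.3 kcal/mol in electronic energy at B3LYP-D3/TZVP in the gas phase (between the molecules of the two sides, each as the data set optimised it on its own). For the way back it gives a reverse barrier of 52.3 kcal/mol in electronic energy at B3LYP-D3/TZVP in the gas phase (above the product as the data set optimised it on its own).

B: Take the guesses one by one, then. The barrier?

A: On the barrier: the blind forecast of 58.0 kcal/mol for the barrier in electronic energy at B3LYP-D3/TZVP in the gas phase (above the reactant as the data set optimised it on its own) came out 35.6 kcal/mol too low.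

B: The position?

A: On the position: the blind forecast that the transition state would be late does not hold: the transition state is central.

B: The forming bond?

A: On its length: the blind forecast of 1.95 Å for C9-C7 at the transition state came out 0.18 Å too long.

B: And the breaking bond?

A: On its length: the forecast of 2.15 Å for C7-C5 came out 0.12 Å too long, which counts as a hit.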